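What sits on the reacting atoms of `O=[c:5]1[o:6][n:9][c:3](-[c:8]2cc(F)cc(F)c2)[o:2]1`? The ring has five members: C5, O6, N9, C3 and O2. C5 carries a carbonyl oxygen and is bonded to O6 and O2. C3 carries the aryl group through C8 and is bonded to N9 and O2. That aryl ring has two fluorine atoms, each meta to C8. N9 has just two ring neighbours, C3 and O6.

What does the drawing demand? The change as drawn is `O=[c:5]1[o:6][n:9][c:3](-[c:8]2cc(F)cc(F)c2)[o:2]1>>O=[C:5]=[O:6].Fc1cc(F)c[c:8]([N:9]=[C:3]=[O:2])c1`. The step drawn here, read from left to right, is a loss of carbon dioxide from a dioxazolone to an isocyanate (the Lossen type). Which bonds have to change? C8-N9 forms. C8-C3 breaks, N9-O6 breaks and C5-O2 breaks. C3-O2 rises to a double bond, and O6-C5 rises to a double bond. The aryl group moves from C3 to N9, and C5 leaves with its two oxygen atoms as carbon dioxide.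

What could be said from the structures alone? The forecaster reasoned that a weak nitrogen-oxygen bond and the pull toward carbon dioxide should hold the barrier down. It thought the two fluorine atoms should raise the barrier a little, since they would draw electron density from the migrating carbon. The forecaster reasoned that two stable products replacing a ring with a weak nitrogen-oxygen bond should make the reaction run downhill.

Reasons of this kind carry no height, so a number is needed, and a number needs a definition. What follows is electronic energy at ωB97M-V/def2-TZVP on geometries from B3LYP-D3(BJ)/def2-SVP in the gas phase wherever nothing else is named, with each barrier counted from the reactant at its lowest located minimum. For the saddle point, the calculation finds a 45.1 kcal/mol barrier in electronic energy above the reactant at its lowest located minimum at ωB97M-V/def2-TZVP//B3LYP-D3(BJ)/def2-SVP in the gas phase. The blind forecast of 33.0 kcal/mol for the barrier in electronic energy above the reactant at its lowest located minimum at ωB97M-V/def2-TZVP//B3LYP-D3(BJ)/def2-SVP in the gas phase came out 12.1 kcal/mol too low.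

Is that bare electronic figure the barrier a chemist should quote? The molecule also vibrates. Zero-point energy is the vibrational energy that a molecule keeps even in its lowest vibrational state. With this term the climb is a 41.9 kcal/mol barrier in electronic energy with zero-point energy above the reactant at its lowest located minimum at ωB97M-V/def2-TZVP//B3LYP-D3(BJ)/def2-SVP in the gas phase. Enthalpy brings a 42.7 kcal/mol barrier in enthalpy above the reactant at its lowest located minimum at ωB97M-V/def2-TZVP//B3LYP-D3(BJ)/def2-SVP in the gas phase. The harmonic treatment of free energy brings a 40.5 kcal/mol barrier in free energy (harmonic, 1 atm) above the reactant at its lowest located minimum at ωB97M-V/def2-TZVP//B3LYP-D3(BJ)/def2-SVP in the gas phase.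

Do the low modes deserve a second look? Treated after Grimme, they give a 41.0 kcal/mol barrier in free energy (low modes after Grimme, 1 atm) above the reactant at its lowest located minimum at ωB97M-V/def2-TZVP//B3LYP-D3(BJ)/def2-SVP in the gas phase. And what of the standard state? The harmonic treatment then gives a 40.5 kcal/mol barrier in free energy (harmonic, 1 M) above the reactant at its lowest located minimum at ωB97M-V/def2-TZVP//B3LYP-D3(BJ)/def2-SVP in the gas phase. The treatment after Grimme gives a 41.0 kcal/mol barrier in free energy (low modes after Grimme, 1 M) above the reactant at its lowest located minimum at ωB97M-V/def2-TZVP//B3LYP-D3(BJ)/def2-SVP in the gas phase.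

From where is the count taken? One molecule reacts here, so the question concerns the minimum on which the climb begins. The minimum at the reactant end of the path is a starting point of its own. Counted from there, the calculation has a 45.1 kcal/mol barrier in electronic energy above the minimum at the reactant end of the path at ωB97M-V/def2-TZVP//B3LYP-D3(BJ)/def2-SVP in the gas phase.

Where does the step lead? The path ends with a reaction energy of -41.9 kcal/mol in electronic energy between the minima at the two ends of the path at ωB97M-V/def2-TZVP//B3LYP-D3(BJ)/def2-SVP in the gas phase. A second level gives a reaction energy of -46.9 kcal/mol in electronic energy between the minima at the two ends of the path at B3LYP-D3(BJ)/def2-SVP in the gas phase. The separate molecules show a reaction energy of -39.2 kcal/mol in electronic energy between the separate, relaxed molecules of the two sides at ωB97M-V/def2-TZVP//B3LYP-D3(BJ)/def2-SVP in the gas phase. The blind forecast of -55.0 kcal/mol for the reaction energy in electronic energy between the separate, relaxed molecules of the two sides at ωB97M-V/def2-TZVP//B3LYP-D3(BJ)/def2-SVP in the gas phase came out 15.8 kcal/mol too low.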